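Start with what sits where. On one side there is `[O-:9][S+:2]=[C:8](C1CC1)C1CC1`: C8 carries two cyclopropyl groups and is double-bonded to S2, and S2 carries O9, with a formal plus on sulfur and a formal minus on oxygen. On the other side there is `[CH:5]#[C:4]C(F)(F)F`: C4 and C5 are the two ends of a triple bond, C4 bears the trifluoromethyl group, and C5 bears a hydrogen. With labels, the whole step is `C1CC1[C:8](C1CC1)=[S+:2][O-:9].FC(F)(F)[C:4]#[CH:5]>>FC(F)(F)[C:4]1=[CH:5][C:8](C2CC2)(C2CC2)[S:2][O:9]1`.

As drawn, from left to right, this step is a 1,3-dipolar cycloaddition of a sulfine (a thiocarbonyl oxide) to an alkyne.

Now read the product against the partners. C5 ends up on C8 and C4 ends up on O9, so a ring of five members closes: C4, C5, C8, S2 and O9. Two bonds form, C8-C5 and O9-C4. As drawn, C8-S2 drops to a single bond, and C5-C4 goes from a triple to a double bond. The product as drawn carries no formal charges. The trifluoromethyl group is on the ring carbon next to O9, the hydrogen is on the ring carbon next to C8, and both cyclopropyl groups stay on C8, next to S2.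

Open questions for the path. Where along it does the transition state lie? How high is it? Do C8-C5 and O9-C4 change together or one after the other? How much energy separates the two ends?

Two conventions for these notes. Unless something else is named, an energy here is an electronic energy at B3LYP-D3(BJ)/def2-SVP in the gas phase, and a barrier is counted from the complex of the two partners. The bond orders are of Wiberg's kind, in the IAO basis.

The things to watch are the distances C8-C5 and O9-C4 and the bond orders that go with them. Take a point on the climb, with the atoms of both new bonds in view. 26% into the stretch of the path in which the bonds change, the electronic energy at B3LYP-D3(BJ)/def2-SVP in the gas phase stands at 15.9 kcal/mol above the complex of the two partners; C8-C5 is 2.46 Å long (bond order 0.14), O9-C4 is 2.20 Å long (0.17).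

Now the top of the climb. Where does it come? The transition state comes at 41% of the stretch of the path in which the bonds change, and judged by how far the bond changes have come, the transition state is early. And how high is it? The calculation finds a barrier in electronic energy above the complex of the two partners at B3LYP-D3(BJ)/def2-SVP in the gas phase that comes to 18.6 kcal/mol. Beside that stands a barrier in electronic energy above the complex of the two partners at ωB97M-V/def2-TZVP//B3LYP-D3(BJ)/def2-SVP in the gas phase that comes to 24.7 kcal/mol.

Back to the two new bonds and the question of their sequence. C8-C5 is half changed at 54% of the stretch of the path in which the bonds change, and O9-C4 is half changed at 55% of that stretch. Along the path the bonds change in one stage.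

Next, the same pair of distances and bond orders, this time near the close of the stretch. 96% into the stretch of the path in which the bonds change, the electronic energy at B3LYP-D3(BJ)/def2-SVP in the gas phase stands at 28.8 kcal/mol below the complex of the two partners; C8-C5 is 1.70 Å long (bond order 0.92), O9-C4 is 1.41 Å long (1.00). At 96% of that stretch the path is not yet at its end: the energy there lies 27.1 kcal/mol above the minimum at the product end of the path. The step as a whole has a reaction energy in electronic energy between the minima at the two ends of the path at B3LYP-D3(BJ)/def2-SVP in the gas phase that comes to -55.9 kcal/mol. The def2-SVP basis is too small for the bonds of oxidised sulfur. On the same geometries the more reliable ωB97M-V/def2-TZVP gives this step a reaction energy of -48.8 kcal/mol.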